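A: Read the structure `C[C@H:2](OC(F)(F)F)/[CH:1]=[CH:6]\[CH:4]=[CH2:3]` as drawn. C2 bears a methyl group, a trifluoromethoxy group and the hydrogen H2. Next to it runs the chain of C1, C6, C4 and C3, with two double bonds and a methylene end at C3.

B: And the change?

A: H2-C2 breaks and H2-C3 forms. C2-C1 rises to a double bond, and C1-C6 drops to a single bond. C6-C4 rises to a double bond, and C4-C3 drops to a single bond. The outcome is `C/[C:2](OC(F)(F)F)=[CH:1]/[CH:6]=[CH:4]\[CH3:3]`, with the oxygen substituent on a double-bond carbon.

B: What would one expect for the climb, from the structures alone?

A: The forecaster pictured a cyclic transition state with the hydrogen bridging C2 and C3. It reasoned that the hydrogen would have to detach partly from a saturated carbon. The forecaster argued that the oxygen and the methyl group on C2 should steady partial positive or radical character there and should loosen the bond to H2. It thought that the trifluoromethyl group would weaken the oxygen's help but would leave some of it. The barrier was therefore expected a little below that of the unsubstituted parent.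

B: And the reaction energy?

A: The forecaster reasoned that a terminal double bond would be traded for an internal, oxygen-bearing one with conjugation kept. The step should therefore release energy.

B: Fix the convention before any value.

A: Here it is: barriers are counted from the reactant at its lowest located minimum; unless something else is named they are given in electronic energy, in the gas phase, at ωB97M-V/def2-TZVP//B3LYP-D3(BJ)/def2-SVP. For this saddle point the calculation finds a barrier in electronic energy above the reactant at its lowest located minimum at ωB97M-V/def2-TZVP//B3LYP-D3(BJ)/def2-SVP in the gas phase that comes to 40.8 kcal/mol.

B: Concerning that height, the blind forecast of 30.0 kcal/mol for the barrier in electronic energy above the reactant at its lowest located minimum at ωB97M-V/def2-TZVP//B3LYP-D3(BJ)/def2-SVP in the gas phase came out 10.8 kcal/mol too low. What of the two sides?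

A: The blind forecast of -6.0 kcal/mol for the reaction energy in electronic energy between the separate, relaxed molecules of the two sides at ωB97M-V/def2-TZVP//B3LYP-D3(BJ)/def2-SVP in the gas phase came out 3.0 kcal/mol too low.

B: Now change the kind of energy.

A: Going from electronic energy to electronic energy with zero-point energy at B3LYP-D3(BJ)/def2-SVP in the gas phase lowers the barrier, counted from the reactant at its lowest located minimum, by 3.2 kcal/mol. One kind further, going from electronic energy to enthalpy at B3LYP-D3(BJ)/def2-SVP in the gas phase lowers the barrier, counted from the reactant at its lowest located minimum, by 3.9 kcal/mol.

B: Free energy is what I would quote.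

A: At the one molar standard state the same saddle point has a barrier in free energy (harmonic, 1 M) above the reactant at its lowest located minimum at ωB97M-V/def2-TZVP//B3LYP-D3(BJ)/def2-SVP in the gas phase that comes to 39.2 kcal/mol.

B: What does the treatment of low modes after Grimme do?

A: It places each vibration's entropy between that of a harmonic oscillator and that of a free rotor, closer to the rotor the softer the vibration, while zero-point energy and enthalpy stay harmonic. Treated this way, the step shows a barrier in free energy (low modes after Grimme, 1 M) above the reactant at its lowest located minimum at ωB97M-V/def2-TZVP//B3LYP-D3(BJ)/def2-SVP in the gas phase that comes to 38.7 kcal/mol.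

B: Other levels on the same geometries?

A: With the saddle point and the minima on both sides kept as optimised at B3LYP-D3(BJ)/def2-SVP, the barrier in electronic energy above the reactant at its lowest located minimum in the gas phase comes to 36.1 kcal/mol at B3LYP-D3(BJ)/def2-SVP, 37.5 kcal/mol at B3LYP-D3(BJ)/6-31G(d), 39.0 kcal/mol at B3LYP-D3(BJ)/def2-TZVP, 40.7 kcal/mol at M06-2X/def2-TZVP and 40.8 kcal/mol at ωB97M-V/def2-TZVP.

B: And a medium around the molecule?

A: For the nonpolar case, going from the gas phase to the SMD (solvation model based on density) continuum model of toluene at B3LYP-D3(BJ)/def2-SVP, in electronic energy, moves the barrier, counted from the reactant at its lowest located minimum, by 0.5 kcal/mol, which counts as about the same. For the polar case, going from the gas phase to the SMD (solvation model based on density) continuum model of acetonitrile at B3LYP-D3(BJ)/def2-SVP, in electronic energy, raises the barrier, counted from the reactant at its lowest located minimum, by 1.3 kcal/mol.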